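The bonds to be made and broken are read from the labelled reaction `C1CC1[NH2+:4][BH3-:7].CC(C)[N:1]=[CH2:9]>>C1CC1[NH:4][BH2:7].CC(C)[NH:1][CH3:9]`.

The step drawn here, read from left to right, is a transfer of two hydrogens from an amine borane to an imine.

H4-N1 and H7-C9 form, while H4-N4 and B7-H7 break. The two departing hydrogens sit on neighbouring atoms, N4 and B7, and the two receiving atoms, N1 and C9, are joined to each other. In the amine borane `[BH3-:7][NH2+:4]C1CC1`, N4 is bonded to B7, a cyclopropyl group, H4 and one further hydrogen, and it bears a formal positive charge. B7 bears a formal negative charge and holds H7 and two further hydrogens. In the imine `[CH2:9]=[N:1]C(C)C`, N1 carries an isopropyl group and no hydrogen, and C9 is a methylene end. H4 passes from N4 to N1, and H7 passes from B7 to C9. C9-N1 drops to a single bond. C9 becomes a methyl carbon in the amine `[CH3:9][NH:1]C(C)C`, where N1 bears the former H4. The other product, `[BH2:7][NH:4]C1CC1`, carries no formal charge, and B7 has three bonds in it, two to hydrogen and one to N4.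

The level is B3LYP-D3(BJ)/def2-SVP throughout, and the kind of energy is electronic; nothing was optimised in a solvent model: the gas-phase geometries are kept, and the energy in such a model is computed on them as they are; each barrier stands above the separated molecules. This step's barrier is 4.7 kcal/mol in the gas phase and 12.1 kcal/mol in a conductor-like polarizable continuum model of acetonitrile, and the shift is +7.4 kcal/mol. Taking the 122 counted steps of the class together, the median shift of the barrier is +9.4 kcal/mol; eight of ten lie between +6.9 kcal/mol and +11.1 kcal/mol; this step, itself counted, lies within that span. Where a further step of this class comes in, to get the barrier in the conductor-like model of acetonitrile, add 9.4 kcal/mol to the one in the gas phase; the margin on that is 2.5 kcal/mol (so far does the span reach from its median); that margin is on the change of medium alone. This step's barrier by the rule is 4.7 kcal/mol plus 9.4 kcal/mol, which is 14.1 kcal/mol, and the calculation in the conductor-like model of acetonitrile has 12.1 kcal/mol, so that 2.0 kcal/mol lies between the two, inside the margin; without the 9.4 kcal/mol of the rule the gap is 7.4 kcal/mol. This step's gas-phase barrier is better taken from ωB97M-V/def2-TZVP, which on the same geometries gives 13.1 kcal/mol.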